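`C1CC([C@@H:1]2[CH:2]=[N:9][CH2:3]2)C1`

Notes to self, reading the drawing: a cyclobutyl group and one hydrogen sit on C1, the one ring carbon with a substituent; C2, next to it, bears one hydrogen, C3 bears two, and N9 bears nothing beyond its ring bonds. The step as drawn is `C1CC([C@@H:1]2[CH:2]=[N:9][CH2:3]2)C1>>C1CC(/[CH:1]=[CH:2]/[N:9]=[CH2:3])C1`. As drawn, from left to right, this step is a four-electron ring opening of a 1-azetine.

Start with the ring of the reactant. It runs C1, C2, N9, C3 and closes back on C1, with one double bond, C2-N9, and three single bonds. C3 is a methylene carbon between N9 and C1. C1 is the stereocentre of the reactant, drawn with one definite configuration, and it holds the cyclobutyl group, its hydrogen, C2 and C3. The cyclobutyl group is joined to C1 through one of its carbons, and none of its own bonds appears among the changes.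

Now the bonds. C1-C3 breaks, and it is the one bond that breaks. No bond forms between atoms that were apart. The three remaining ring bonds stay in place and change order: C1-C2 rises to a double bond, N9-C3 rises to a double bond, and C2-N9 drops to a single bond.

The product is an open chain with two new double bonds. The one between C1 and C2 is drawn trans, with the cyclobutyl group on C1 across from N9 on C2, and C3 is now a methylene end on N9. C1 is no longer a stereocentre.

Electronic energies in the gas phase, barriers from the reactant at its lowest located minimum; both levels on geometries from B3LYP-D3(BJ)/def2-SVP. At B3LYP-D3(BJ)/def2-SVP this step's barrier is 32.4 kcal/mol, at ωB97M-V/def2-TZVP 35.3 kcal/mol: a move by +2.9 kcal/mol. For that change the class's median is +3.7 kcal/mol over 328 steps computed alike; eight of ten lie between +2.7 kcal/mol and +5.3 kcal/mol; this step lies inside that span. For a next step of this class computed alike: add the class's median to the barrier at B3LYP-D3(BJ)/def2-SVP and allow for 1.6 kcal/mol: so near the sum came to the barrier at ωB97M-V/def2-TZVP in eight of ten or more of these steps. For this step the sum is 36.1 kcal/mol and the barrier at ωB97M-V/def2-TZVP 35.3 kcal/mol: 0.8 kcal/mol apart, within the allowance.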